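`C/[CH:3]=[CH:9]/[CH:1]=[CH:4]/Cl.N#C[C:5]#[CH:8]>>C[C@@H:3]1[CH:9]=[CH:1][C@H:4](Cl)[CH:8]=[C:5]1C#N`

`CO/[CH:4]=[CH:1]/[CH:9]=[CH:3]/C.N#C[C:5]#[CH:8]>>CO[C@@H:4]1[CH:1]=[CH:9][C@H:3](C)[C:5](C#N)=[CH:8]1`

Taken from left to right as drawn, each of the two reactions is a Diels-Alder reaction with an alkyne as the dienophile.

Single change between the two drawings: the chloro member carries a chloro group on C4, the methoxy member a methoxy group, bonded through its oxygen. Left-hand side, both members: two separate molecules. One is the diene, the chain C3, C9, C1, C4, with a methyl group on C3 and the changed group on C4. The other is the alkyne, C5 and C8, with a cyano group on C5. Right-hand side, both members: one molecule, a six-membered ring of C3, C9, C1, C4, C8 and C5. Two bonds form, C3-C5 and C4-C8, and they close the ring. No bond breaks as drawn. C3-C9 drops to a single bond, as does C1-C4. C9-C1 rises to a double bond. C5-C8, a triple bond on the left-hand side, is a double bond on the right-hand side. Where the changed group sits: on the left-hand side on C4, an end of the diene and an atom whose bonds change. On the right-hand side it is on C4 again, a ring carbon bonded to C1 and C8, so it stands on an atom of the new C4-C8 bond. C3-C5 is further off: neither of its atoms is bonded to C4.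

Two reaction energies within 1.0 kcal/mol of each other are too close to call; otherwise the more negative one is named as the lower; for both members the reaction energy is taken between the separate, relaxed molecules of the two sides, right-hand side less left-hand side; the four numbers rest on the structures optimised in the gas phase; the four reaction energies are electronic energies, computed at B3LYP-D3(BJ)/def2-SVP.

In the gas phase the chloro member shows a reaction energy of -65.0 kcal/mol, the methoxy member one of -59.1 kcal/mol: the chloro member is lower in reaction energy by 5.9 kcal/mol.

In a conductor-like polarizable continuum model of acetonitrile the reaction energy of the chloro member is -65.0 kcal/mol and that of the methoxy member -58.1 kcal/mol: the chloro member is lower in reaction energy by 6.9 kcal/mol.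

The difference, the methoxy member's reaction energy less the chloro member's, is itself a reaction energy: that of a formal exchange, the methoxy member's reaction run forwards and the chloro member's run backwards.

Between the gas phase and the conductor-like model of acetonitrile the shifts in reaction energy are 0.0 kcal/mol for the chloro member, +1.0 kcal/mol for the methoxy member; the difference between the two changes by 1.0 kcal/mol, from +5.9 kcal/mol to +6.9 kcal/mol.

Within the class (112 counted pairs from 157 reactions), one reaction energy shifts by 1.0 kcal/mol and a pair's difference by 0.4 kcal/mol (median sizes); in eight pairs out of ten the difference changes by 0.9 kcal/mol at most; a lower member is named in the gas phase in 92 pairs; in the conductor-like model of acetonitrile that member stays lower in 84, gives way in none, and the call is too close in 8; the pairs counted for the class include this pair.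

Given a further pair from this class, take the difference in the conductor-like model of acetonitrile to be its value in the gas phase: within 0.9 kcal/mol of that value eight times out of ten; the lower member stays the lower in 84 of 92 pairs that can be ranked; for a single reaction energy the median shift is 1.0 kcal/mol: at least twice a difference's 0.4 kcal/mol; the accuracy of the continuum model is not what these counts test.

This pair: a change of 1.0 kcal/mol in the difference, outside the 0.9 kcal/mol that covers eight pairs in ten; and the chloro member keeps the lower reaction energy from the gas phase to the conductor-like model of acetonitrile.

How often such an estimate holds was counted on some computed cases of the class; for further cases it may hold less often.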